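`CC(=O)[C:3]#[N+:9][O-:8].OC[C:1]#[CH:2]`

I start with the ring. At the saddle point the reacting atoms form a ring of five atoms: C3, N9, O8, C2 and C1. Let me see where they come from.

One molecule is `CC(=O)[C:3]#[N+:9][O-:8]`. It carries an acetyl group on C3. C3 is drawn with a triple bond to N9, N9 carries a formal positive charge, and O8 carries a formal negative charge. The other molecule is `OC[C:1]#[CH:2]`. Here C1 holds the hydroxymethyl group and C2 holds only a hydrogen. C1 and C2 are drawn with a triple bond.

The product is `CC(=O)[c:3]1[n:9][o:8][cH:2][c:1]1CO`. I read it atom by atom. C3-C1 forms. O8-C2 forms. That makes two new bonds, and they join the ends of one molecule to the two alkyne carbons of the other. So a ring closes. In the product the acetyl group on C3 and the hydroxymethyl group on C1 stand on neighbouring ring atoms, and C2 sits next to O8.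

The geometries come from B3LYP-D3(BJ)/def2-SVP: the saddle point and the minima on both sides were optimised there. The other three levels are single points on those structures. I keep that in mind for every number below.

Now my questions. How high is the barrier at the geometry's own level? What does each of the other levels give for the same saddle point? By how much does each one differ from the starting level?

I fix the convention once: what follows is electronic energy at B3LYP-D3(BJ)/def2-SVP in the gas phase wherever nothing else is named, with each barrier counted from the separated molecules.

The geometry's own level comes up with a barrier in electronic energy above the separated molecules at B3LYP-D3(BJ)/def2-SVP in the gas phase that comes to 3.3 kcal/mol.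

I take the other levels by name, one after another. For the next level I find a barrier in electronic energy above the separated molecules at M06-2X/6-311+G(d,p)//B3LYP-D3(BJ)/def2-SVP in the gas phase that comes to 11.1 kcal/mol. Then comes a barrier in electronic energy above the separated molecules at PBE0-D3(BJ)/def2-SVP//B3LYP-D3(BJ)/def2-SVP in the gas phase that comes to 4.1 kcal/mol. The fourth entry is a barrier in electronic energy above the separated molecules at ωB97X-D/def2-SVP//B3LYP-D3(BJ)/def2-SVP in the gas phase that comes to 8.1 kcal/mol.

The reaction energies get their own paragraph. The starting level yields a reaction energy of -89.3 kcal/mol in electronic energy between the separate, relaxed molecules of the two sides at B3LYP-D3(BJ)/def2-SVP in the gas phase. Next stands a reaction energy of -88.8 kcal/mol in electronic energy between the separate, relaxed molecules of the two sides at M06-2X/6-311+G(d,p)//B3LYP-D3(BJ)/def2-SVP in the gas phase. After it I note a reaction energy of -97.1 kcal/mol in electronic energy between the separate, relaxed molecules of the two sides at PBE0-D3(BJ)/def2-SVP//B3LYP-D3(BJ)/def2-SVP in the gas phase. The remaining value is a reaction energy of -95.3 kcal/mol in electronic energy between the separate, relaxed molecules of the two sides at ωB97X-D/def2-SVP//B3LYP-D3(BJ)/def2-SVP in the gas phase.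

Now the shifts of the barrier, in the same order of levels. In electronic energy in the gas phase, the change from B3LYP-D3(BJ)/def2-SVP to M06-2X/6-311+G(d,p)//B3LYP-D3(BJ)/def2-SVP raises the barrier, counted from the separated molecules, by 7.8 kcal/mol. In electronic energy in the gas phase, the change from B3LYP-D3(BJ)/def2-SVP to PBE0-D3(BJ)/def2-SVP//B3LYP-D3(BJ)/def2-SVP moves the barrier, counted from the separated molecules, by 0.8 kcal/mol, which counts as about the same. In electronic energy in the gas phase, the change from B3LYP-D3(BJ)/def2-SVP to ωB97X-D/def2-SVP//B3LYP-D3(BJ)/def2-SVP raises the barrier, counted from the separated molecules, by 4.8 kcal/mol.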